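`COC(OC)[C:8](=[CH2:2])[CH2:9][B-:4](F)(F)[N+:1](C)=[CH2:7]`

How do I read this step from its structures, and what do I carry from it to a further step?

Start with the ring of six atoms in which the bonds change: C2, C8, C9, B4, N1 and C7, taken in that order and back to C2. Here is the step as drawn: `COC(OC)[C:8](=[CH2:2])[CH2:9][B-:4](F)(F)[N+:1](C)=[CH2:7]>>COC(OC)[C:8]([CH2:2][CH2:7][N:1](C)[B:4](F)F)=[CH2:9]`.

As drawn, from left to right, this step is a transfer of the allyl group from boron to the imine carbon within the adduct of an allylborane with an imine, over a ring of six, giving an aminoborane.

On the left stands one molecule, the adduct. B4 carries two fluorines and a formal negative charge, and N1 carries a methyl group and a formal positive charge. C7 is a methylene end, double-bonded to N1. C9 is a methylene group linking B4 to C8, and C2 is a methylene end, double-bonded to C8. C8 also bears a carbon with two methoxy groups.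

On the right stands one molecule too, the aminoborane, with no formal charge on any atom. Its new bond is C2-C7, which joins the two methylene ends of the adduct. The C9-B4 bond is gone, and C9 is now the methylene end. C8-C9 rises to a double bond. C2-C8 drops to a single bond. N1-C7 drops to a single bond. B4 has three bonds on the right, and N1 has three.

Both reaction energies are differences between the reactant and the product, each at its lowest located minimum, product side less reactant side; throughout this class one molecule becomes another; the geometries, the harmonic frequencies and the energies all come from one level, B3LYP-D3(BJ)/def2-SVP in the gas phase; free energies are for ideal gases at 298.15 K, each species at 1 atm; the entropy term of a correction is minus that temperature times the change of entropy, so a loss of entropy gives it a plus sign. This step's reaction energy is -22.7 kcal/mol in electronic energy and -22.3 kcal/mol in free energy: a correction of +0.4 kcal/mol. This correction is made of +1.7 kcal/mol in zero-point energy and thermal enthalpy and -1.3 kcal/mol in the entropy term. Class aside, over 17,607 computed steps in which one molecule becomes another, none larger than 26 non-hydrogen atoms, +0.1 kcal/mol is the median correction, and from -1.6 kcal/mol to +3.1 kcal/mol lie four in five; so the rule by the count of molecules reads, for a step of no known class: its electronic reaction energy unchanged, with 3.0 kcal/mol as the margin. Within the class, over 192 counted steps, the correction has its median at +1.5 kcal/mol; +0.5 kcal/mol to +2.6 kcal/mol holds four of five; the step told here stands under that range. For a further step of the class: add 1.5 kcal/mol to its electronic reaction energy to obtain the one in free energy; margin 1.1 kcal/mol, which is that range's greatest distance from the median and holds at least four in five of the counted corrections; it is the correction's spread that the margin measures: how accurate the reaction energy is at this level is another matter; a class whose margin is over half of its median (1.1 kcal/mol on 1.5 kcal/mol) settles the correction's sign in four cases of five and leaves its size between +0.5 kcal/mol and +2.6 kcal/mol: the sign carries over, the amount does not. On this step the rule by the count of molecules adds nothing: -22.7 kcal/mol against -22.3 kcal/mol computed, 0.4 kcal/mol apart, inside the count's margin of 3.0 kcal/mol. Worked with the class's median, -22.7 kcal/mol plus 1.5 kcal/mol comes to -21.2 kcal/mol, which lies 1.1 kcal/mol from the computed -22.3 kcal/mol, inside the class's margin of 1.1 kcal/mol; of the two the rule by the count of molecules lands nearer; a step beyond the end of the class's range that lies nearer the median can still lie inside the class's margin, which is that range's longer side.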